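Look first at the two molecules as drawn. In `CO[C:6](C)=[C:1]=O`, C6 carries a methoxy group and a methyl group and is double-bonded to C1, and C1 is double-bonded in turn to its own oxygen. In `C1CC([CH:3]=[O:4])C1`, C3 carries a hydrogen and a cyclobutyl ring and is double-bonded to O4.

What has to happen to reach `CO[C@@:6]1(C)[C:1](=O)[O:4][C@@H:3]1C1CCC1`? C6-C3 forms and C1-O4 forms, so a four-membered ring closes from C6, C1, O4 and C3. C6-C1 drops to a single bond, and C3-O4 drops to a single bond. The methoxy and methyl groups stay on C6, and the cyclobutyl ring stays on C3.

The saddle point of this step and the minima on both sides were optimised at B3LYP-D3(BJ)/def2-SVP. The two other levels here, PBE0-D3(BJ)/def2-SVP and M06-2X/def2-TZVP, are single points on those geometries. So you have three questions to keep in mind. How high is the barrier at the geometry's own level? What do the other two levels give? And how far apart do the numbers lie?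

Unless something else is named, an energy here is an electronic energy at B3LYP-D3(BJ)/def2-SVP in the gas phase, and a barrier is counted from the separated molecules. Start with the level of the geometry: the calculation finds a barrier in electronic energy above the separated molecules at B3LYP-D3(BJ)/def2-SVP in the gas phase that comes to 9.5 kcal/mol. Next in line stands a barrier in electronic energy above the separated molecules at PBE0-D3(BJ)/def2-SVP//B3LYP-D3(BJ)/def2-SVP in the gas phase that comes to 8.5 kcal/mol. The last level changes functional and basis set at once. There you get a barrier in electronic energy above the separated molecules at M06-2X/def2-TZVP//B3LYP-D3(BJ)/def2-SVP in the gas phase that comes to 15.9 kcal/mol.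

Now turn to the two ends of the step. How much energy lies between the separate reactants and the closed ring? Begin again at the level of the geometry, with a reaction energy of -43.0 kcal/mol in electronic energy between the separate, relaxed molecules of the two sides at B3LYP-D3(BJ)/def2-SVP in the gas phase. Then comes a reaction energy of -51.0 kcal/mol in electronic energy between the separate, relaxed molecules of the two sides at PBE0-D3(BJ)/def2-SVP//B3LYP-D3(BJ)/def2-SVP in the gas phase. The third single value is a reaction energy of -42.2 kcal/mol in electronic energy between the separate, relaxed molecules of the two sides at M06-2X/def2-TZVP//B3LYP-D3(BJ)/def2-SVP in the gas phase.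

Back to the barrier, then, and to your last question: how far apart are the numbers? Set against B3LYP-D3(BJ)/def2-SVP, M06-2X/def2-TZVP//B3LYP-D3(BJ)/def2-SVP raises the barrier, counted from the separated molecules, by 6.3 kcal/mol, both in electronic energy in the gas phase.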